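`O=[c:8]1[o:5][c:9](-c2ccncc2)[n:1][s:3]1`

Two bonds have to break in this reaction, C9-O5 and S3-C8, and no new bond forms between atoms that start apart. Here is the whole change, with labels on the reacting atoms: `O=[c:8]1[o:5][c:9](-c2ccncc2)[n:1][s:3]1>>O=[C:8]=[O:5].c1cc([C:9]#[N+:1][S-:3])ccn1`. What are you looking at? The reactant `O=[c:8]1[o:5][c:9](-c2ccncc2)[n:1][s:3]1` is a five-membered ring with a pyridine ring as its substituent. Go round the five-membered ring with me. C8 carries the exocyclic oxygen, O5 links C8 to C9, C9 carries the pyridine ring, N1 links C9 to S3, and S3 is bonded back to C8. Now cut the two bonds in your head. What do you get? Two fragments: carbon dioxide `O=[C:8]=[O:5]`, made of C8, O5 and the exocyclic oxygen, and `[S-:3][N+:1]#[C:9]c1ccncc1`, a chain running from the pyridine ring through C9 and N1 to S3. Two further bonds change their order. C8-O5 rises to a double bond, and C9-N1 is drawn as a triple bond in the product.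

So what is open? Where on the path does the transition state lie? Do C9-O5 and S3-C8 change together or one after the other? And how high is the climb?

For the walk along the path you need two conventions. Unless something else is named, an energy here is an electronic energy at B3LYP-D3(BJ)/def2-SVP in the gas phase, and a barrier is counted from the minimum at the reactant end of the path. Also, charges are IAO charges and bond orders are Wiberg bond orders in the IAO basis.

Put your eye on the two ring bonds that have to go, C9-O5 and S3-C8: at 2% of the stretch of the path in which the bonds change the electronic energy at B3LYP-D3(BJ)/def2-SVP in the gas phase is 5.5 kcal/mol above the minimum at the reactant end of the path, with C9-O5 at 1.44 Å (bond order 0.97), S3-C8 at 1.87 Å (0.96).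

Now move along the path to the saddle point. Where does it lie? The transition state lies at 50% of the stretch of the path in which the bonds change. Look again at the same two ring bonds there, and at the energy beside them: at 50% of the stretch of the path in which the bonds change the electronic energy at B3LYP-D3(BJ)/def2-SVP in the gas phase is 34.8 kcal/mol above the minimum at the reactant end of the path, with C9-O5 at 2.02 Å (bond order 0.28), S3-C8 at 2.24 Å (0.49). Is that saddle point nearer the reactant or the product? Judged by how far the bond changes have come, the transition state is late.

Now the question of sequence. Do the two ring bonds move as one, or does one run on while the other waits? C9-O5 is further along than S3-C8 at the transition state. Each bond also has its own place on the path: C9-O5 is half changed at 34% of the stretch of the path in which the bonds change, and S3-C8 is half changed at 48% of that stretch.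

Is there a resting place between the two ends, an intermediate where the molecule stops? The path runs in one stage.

That leaves the height of the climb. In the calculation, the climb to the saddle point comes out as a barrier of 34.8 kcal/mol in electronic energy above the minimum at the reactant end of the path at B3LYP-D3(BJ)/def2-SVP in the gas phase. Right beside it stands a barrier of 43.1 kcal/mol in electronic energy above the minimum at the reactant end of the path at ωB97M-V/def2-TZVP//B3LYP-D3(BJ)/def2-SVP in the gas phase.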